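`[CH-:9]=[NH2+:2].COC(C)[CH2:6]C`

How high is the barrier of the step in which the carbon atom C9 of `[CH-:9]=[NH2+:2]` enters the C6-H6 bond of `C[CH2:6]C(C)OC` to give `COC(C)[CH:6](C)[CH2:9][NH2:2]`, and how far does that number differ from level to level? Two bonds have to be made, C9-H6 and C6-C9, and one has to be broken, C6-H6. In the same step C9-N2 drops to a single bond. As drawn, C9 carries the formal negative charge and one hydrogen, while N2 carries the formal positive charge and two hydrogens. C6 is the chain carbon between a methyl group and the carbon that bears the methoxy group. Both new bonds end on C9: H6 passes to it from C6, and C6 then stays joined to C9. In the product C9 is a methylene group between C6 and the amino group. At the saddle point C6, H6 and C9 form a three-membered ring, and C9-N2 lies outside it. The saddle point and the minima on both sides were optimised at B3LYP-D3(BJ)/def2-SVP, and each other level is a single point on those geometries. What does each other level do to the barrier, and how high is the barrier at each? Unless something else is named, an energy here is an electronic energy at B3LYP-D3(BJ)/def2-SVP in the gas phase, and a barrier is counted from the separated molecules. The shift to start with keeps the basis set. In the calculation, going from B3LYP-D3(BJ)/def2-SVP to B3LYP/def2-SVP//B3LYP-D3(BJ)/def2-SVP, in electronic energy in the gas phase, raises the barrier, counted from the separated molecules, by 6.4 kcal/mol. The next shift brings another functional and another basis set. Here, going from B3LYP-D3(BJ)/def2-SVP to M06-2X/def2-TZVP//B3LYP-D3(BJ)/def2-SVP, in electronic energy in the gas phase, raises the barrier, counted from the separated molecules, by 7.9 kcal/mol. As for the barriers themselves, the barrier in electronic energy above the separated molecules in the gas phase, always with the saddle point and the minima on both sides as optimised at B3LYP-D3(BJ)/def2-SVP, comes to 19.3 kcal/mol at B3LYP-D3(BJ)/def2-SVP, 25.7 kcal/mol at B3LYP/def2-SVP and 27.2 kcal/mol at M06-2X/def2-TZVP.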